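`O=[C:3]1[CH2:7][C@:1](c2ccccc2)(C2CCC2)[O:4]1>>O=[C:3]=[O:4].c1ccc([C:1](C2CCC2)=[CH2:7])cc1`

`O=[C:3]1[CH2:7][C@:1](c2ccccc2)(c2ccccc2F)[O:4]1>>O=[C:3]=[O:4].Fc1ccccc1[C:1](c1ccccc1)=[CH2:7]`

The pair shown is made of two reactions of a single class: from left to right as drawn, a loss of carbon dioxide from a beta-lactone ([2+2] cycloreversion to an alkene) each time.

One group separates these two structures: C1 of the cyclobutyl member carries a cyclobutyl ring, and C1 of the 2-fluorophenyl member carries a 2-fluorophenyl ring. On the left-hand side each member is a single molecule, a beta-lactone: a four-membered ring of C1, C7, C3 and O4, with C3 the carbonyl carbon, C7 a methylene and O4 the ring oxygen. On the right-hand side each member is two molecules. One is carbon dioxide, made of C3, O4 and the carbonyl oxygen of the lactone. The other is an alkene, with C1 and C7 as its two double-bond carbons and C7 as a methylene end. Reading the drawing, both members change the same bonds. C7-C3 breaks and C1-O4 breaks, so the four-membered ring is gone. C7-C1 rises to a double bond, and O4-C3 rises to a double bond. The changed group stands directly on C1, an atom whose bonds change, on both sides: on the ring carbon that holds O4 in the lactone, and on an alkene carbon in the product. The cyclobutyl ring is joined to C1 through one of its four carbons. In the 2-fluorophenyl member the fluorine stands further off, on the ring carbon next to the one bonded to C1.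

Which member has the lower, that is the more negative, reaction energy is said only for differences above 1.0 kcal/mol; the reaction energies compared come from the single level B3LYP-D3(BJ)/def2-SVP, for the gas phase; structures are not part of the comparison: reactants and products are those of B3LYP-D3(BJ)/def2-SVP, and so are the harmonic frequencies; a reaction energy is, for both members, the difference between the separate, relaxed molecules of the two sides, left-hand side subtracted from right-hand side; the conditions behind a free energy are an ideal gas at 1 atm for each molecule, and 298.15 K; both reactions split one molecule into two; the entropy gained with the new free motion enters only the free energy, with a minus sign.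

In electronic energy the cyclobutyl member shows a reaction energy of -6.5 kcal/mol, the 2-fluorophenyl member one of -9.8 kcal/mol: a difference of 3.3 kcal/mol, and the 2-fluorophenyl member lies lower.

For the reaction energy in free energy the calculation returns -19.7 kcal/mol for the cyclobutyl member and -23.2 kcal/mol for the 2-fluorophenyl member, so that the 2-fluorophenyl member lies 3.5 kcal/mol lower.

On paper, the 2-fluorophenyl member's reaction forwards and the cyclobutyl member's backwards add up to an exchange, whose energy is the 2-fluorophenyl member's reaction energy less the cyclobutyl member's.

From electronic energy to free energy, -13.2 kcal/mol is the shift of the cyclobutyl member's reaction energy and -13.4 kcal/mol that of the 2-fluorophenyl member's; with its sign, the difference is -3.3 kcal/mol before and -3.5 kcal/mol after the change, 0.2 kcal/mol apart.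

Within the class (196 counted pairs from 106 reactions), the median sizes are 13.7 kcal/mol for the shift of a reaction energy and 0.4 kcal/mol for the change of a difference; in eight pairs out of ten the change stays at 0.7 kcal/mol or less; for the 140 pairs that can be ranked in electronic energy, the ranking in free energy is the same in 133, reversed in none and too close to call in 7; this pair is part of that count.

Given a further pair from this class, the difference in electronic energy is kept as the estimate in free energy, with 0.7 kcal/mol either way covering eight cases out of ten; in 133 of the 140 ranked pairs the lower member stays the same; single reaction energies are shifted at least twice as much, 13.7 kcal/mol against 0.4 kcal/mol in the median; agreement between the two settings is counted; the accuracy of the harmonic treatment is a separate matter.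

Carried over unchanged, this pair's difference would be off by 0.2 kcal/mol, within the 0.7 kcal/mol allowed; the 2-fluorophenyl member stays the lower member, in electronic energy and in free energy.

How often such an estimate holds was counted on some computed cases of the class; for further cases it may hold less often.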